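I start with the drawing. The diene is `CC[C:6]1=[CH:4][CH:8]=[CH:7]C1`, a ring of five atoms as drawn. C6 carries an ethyl group. C4, C8 and C7 each carry one hydrogen. The partner is `N#C/[CH:1]=[CH:5]/C#N`, with one cyano group on C1 and one on C5, trans across the double bond.

Now the bookkeeping. C6-C1 forms. C7-C5 forms. C4-C8 rises to a double bond. C6-C4 drops to a single bond, C8-C7 drops to a single bond, and C1-C5 drops to a single bond. The product is `CC[C@@]12C=C[C@@H](C1)[C@H](C#N)[C@H]2C#N`, a bicycle with the ethyl group at a bridgehead.

What would one expect without a computer? The forecaster reasoned that a cyclic diene locked in the reactive shape should react with a low barrier compared with an open chain. It reasoned that the two cyano groups should pull the empty orbital of the alkene down and ease the electron flow from the diene. The ethyl group was expected to help as a weak donor, but the forecaster thought that its place at a forming bond should roughly cancel that help. For the reaction energy, the forecaster argued that trading two pi bonds for two sigma bonds should release much energy, and it thought that the bicyclic frame and the lost conjugation of the cyano groups should trim this somewhat.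

I need a convention now: unless something else is named, an energy here is an electronic energy at ωB97M-V/def2-TZVP on geometries from B3LYP-D3(BJ)/def2-SVP in the gas phase, and a barrier is counted from the separated molecules. For this saddle point I get a barrier in electronic energy above the separated molecules at ωB97M-V/def2-TZVP//B3LYP-D3(BJ)/def2-SVP in the gas phase that comes to 8.5 kcal/mol. The blind forecast of 16.0 kcal/mol for the barrier in electronic energy above the separated molecules at ωB97M-V/def2-TZVP//B3LYP-D3(BJ)/def2-SVP in the gas phase lies 7.5 kcal/mol over the calculated value. On the energy of the whole step: the blind forecast of -37.0 kcal/mol for the reaction energy in electronic energy between the separate, relaxed molecules of the two sides at ωB97M-V/def2-TZVP//B3LYP-D3(BJ)/def2-SVP in the gas phase lies 2.7 kcal/mol under the calculated value.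

Next I change the kind of energy. With the vibrations at rest included, going from electronic energy to electronic energy with zero-point energy at B3LYP-D3(BJ)/def2-SVP in the gas phase raises the barrier, counted from the separated molecules, by 2.0 kcal/mol. The enthalpy of activation is the enthalpy of the saddle point minus that of the starting molecules, thermal terms included. Here it appears as a barrier in enthalpy above the separated molecules at ωB97M-V/def2-TZVP//B3LYP-D3(BJ)/def2-SVP in the gas phase that comes to 9.7 kcal/mol. Then comes a barrier in free energy (harmonic, 1 atm) above the separated molecules at ωB97M-V/def2-TZVP//B3LYP-D3(BJ)/def2-SVP in the gas phase that comes to 23.5 kcal/mol. Treating the low modes differently yields a barrier in free energy (low modes after Grimme, 1 atm) above the separated molecules at ωB97M-V/def2-TZVP//B3LYP-D3(BJ)/def2-SVP in the gas phase that comes to 23.9 kcal/mol. Changing the standard state leaves a barrier in free energy (harmonic, 1 M) above the separated molecules at ωB97M-V/def2-TZVP//B3LYP-D3(BJ)/def2-SVP in the gas phase that comes to 21.6 kcal/mol.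

Finally I keep the geometries and swap the level: on the geometries optimised at B3LYP-D3(BJ)/def2-SVP, the saddle point's and those of the minima on both sides, the barrier in electronic energy above the separated molecules in the gas phase comes to 3.7 kcal/mol at B3LYP-D3(BJ)/def2-SVP, 5.0 kcal/mol at M06-2X/6-31G(d), 8.3 kcal/mol at ωB97X-D/6-311+G(d,p), 10.4 kcal/mol at ωB97X-D/def2-TZVP and 8.5 kcal/mol at ωB97M-V/def2-TZVP.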